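Here is the step as drawn: `N([C@@H]1[C@@H]([C@@H](O)[C@H]2OCO[C@H]2[C@@H]1O)O)C(/C(C)=C/c1ccc(c([c:5]1)OC[CH:4]=[CH2:6])Cc1ccccc1)=O>>[C@H]1([C@H](NC(/C(C)=C/c2[c:5]3[CH2:6][CH:4]COc3c(Cc3ccccc3)cc2)=O)[C@H](O)[C@H]([C@@H]2[C@H]1OCO2)O)O`. C5 is a ring carbon with an unpaired electron and no hydrogen. One of its ring neighbours carries the oxygen of the allyloxy group; the other carries the side chain with its methyl-bearing double bond and its amide. That oxygen is joined through a methylene group to C4, a carbon with one hydrogen, and C4 is double-bonded to C6, the terminal methylene. A benzyl group stands on the ring carbon next to the oxygen-bearing one, and the amide nitrogen carries a saturated ring with three hydroxyl groups.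

As drawn, the step is an attack of an aryl radical on an allyl group that closes a six-membered ring. One bond forms, C6-C5, and C6-C4 becomes a single bond. In the product the unpaired electron is on C4, and the new ring holds C5, C6, C4, the methylene group, the oxygen and the ring carbon bearing that oxygen. The drawing shows no bond breaking.

How close have C6 and C5 come at the transition state, and how much has C6-C4 stretched? The computation yields C6-C5 at 2.34 Å in the transition structure and a C6-C4 distance of 1.34 Å at the transition state. The reactant has C6-C4 of length 1.32 Å in the path's first minimum. The product has C6-C5 of length 1.51 Å at the product end and a C6-C4 distance of 1.48 Å in the path's last minimum.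

How high is the barrier, and where does the step end? For what comes next, energies are gas-phase electronic energy, counted from the minimum on the reactant side. The source of both geometries and energies is OrbMol v2, a neural network potential. The ring closure has a barrier of 5.7 kcal/mol. For the whole step the calculation yields a reaction energy that comes to -39.8 kcal/mol from one end of the path to the other. The path started from a single initial conformer. The potential mimics ωB97M-V with def2-TZVPD.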